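`C[CH:8]([C@H:5]1[CH:1]([O:6]C(NS(=O)(=O)Oc2c(cccc2C(C)C)C(C)C)=O)[C@@H:9]([CH2:3][CH2:2][CH2:4]1)[CH:7](C)C)C`

Every bond stays where it is across this step, both sides carry the same atoms in the same order, and the stereocentres at C5 and C9 keep their sense. The molecule is `C[CH:8]([C@H:5]1[CH:1]([O:6]C(NS(=O)(=O)Oc2c(cccc2C(C)C)C(C)C)=O)[C@@H:9]([CH2:3][CH2:2][CH2:4]1)[CH:7](C)C)C`. Read it from the ring outward. The saturated ring of six carbons runs C1-C5-C4-C2-C3-C9 and closes from C9 back to C1. C4, C2 and C3 are plain methylene links with nothing on them. C1 carries O6, and O6 opens into a carbamate whose nitrogen is tied to a sulfonyl group; the far oxygen of that sulfonyl group holds an aryl ring with an isopropyl group on each position beside that oxygen. On either side of C1, C5 carries an isopropyl group through C8, and C9 carries another through C7. C5, C1 and C9 stand in a row, each with a branch, and the other arc of the ring is bare. What happens here is a cyclohexane ring passing out of its chair. The aryl end and the sulfonyl link ride along as passengers, and the ring does the moving. OrbMol v2 (a neural network potential) gave both geometries and energies.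

The drawing leaves some questions open. Which way does each of the three branches point from the ring at the start? In the chair, O6 on C1 is axial, C8 on C5 is axial and C7 on C9 is equatorial. Does this chair sit below its ring-flipped partner? Whether this chair is the lower of the two was not computed. What forms does the ring take at the two ends of the step? A chair stands at the start and a twist-boat at the end. How far does the ring's pucker travel on the way? The total pucker of the ring moves from 0.55 Å through 0.53 Å at the saddle point to 0.76 Å. And what does the passage cost? Values are gas-phase electronic energy, measured from the starting minimum, save where noted. Leaving the chair takes a 10.4 kcal/mol barrier in electronic energy, paired with a free energy barrier of 10.8 kcal/mol at 298 K (low modes after Grimme). One starting conformer underlies the barrier. Counted from the start, the final form is 3.7 kcal/mol higher in electronic energy. The free energy of the step at 298 K comes to 3.7 kcal/mol. The potential stands in for ωB97M-V in def2-TZVPD. In the twist-boat, the ring is held by 6.7 kcal/mol in electronic energy for the reverse step. The step stops before the opposite chair, which was left out.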